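`[H]/N=[C:6](\N)[O:8]/[C:2](O)=[N:4]/C`

C6-N4 has to be made and C6-O8 has to be broken in this step: `[H]/N=[C:6](\N)[O:8]/[C:2](O)=[N:4]/C>>[H]/N=[C:6](\N)[N:4](C)[C:2](O)=[O:8]`. The bonds that change in this step: a carbon-nitrogen bond forms, a carbon-oxygen bond breaks, a carbon-oxygen single bond becomes a double bond and a carbon-nitrogen double bond becomes a single bond; the members of its class, steps that start from one molecule, drawn from two public data sets and recomputed here, share this pattern. For the class it counts which bonds change and which of them share an atom, nothing else in the molecule; no member has more than 9 non-hydrogen atoms.

What are you looking at on the left? An open-chain molecule in which O8 links two carbons, C6 and C2. What sits on C6? Besides O8, it bears an imino group, drawn with its hydrogen, and an amino group. C2 carries a hydroxyl group as well as O8, and it is double-bonded to N4. And N4? It bears a methyl group and has no bond to C6 as drawn. Count along the chain from C6 through O8 and C2, and you reach N4 three bonds away.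

Now, what has to happen between these atoms? C6-N4 forms and C6-O8 breaks, which means C6 exchanges O8 for N4. In the same step C2-O8 rises to a double bond and C2-N4 drops to a single bond. At the saddle point C6, O8, C2 and N4 form a ring of four atoms.

What is new on the right? C6 now bears three nitrogens, N4 bears three single bonds, to C6, C2 and its methyl group, and C2 bears O8 as a carbonyl oxygen. Reactant and product are isomers, and neither carries a formal charge as drawn.

B3LYP-D3(BJ)/def2-SVP for energies, geometries and harmonic frequencies alike, an ideal gas at 298.15 K and 1 atm; in this class one molecule passes through the saddle point, and barriers count from the minimum at the reactant end of the path. Zero-point energy, thermal enthalpy and entropy all change on the way up; the first two changes, and minus the temperature times the third, make the electronic barrier a free energy of activation. -0.9 kcal/mol: that is the correction of this step, whose barrier is 37.2 kcal/mol in electronic energy and 36.3 kcal/mol in free energy. In the 46 steps counted for this class the median correction is -1.9 kcal/mol, four in five from -3.6 kcal/mol to -0.4 kcal/mol; this step's correction lies inside that range. With 1.9 kcal/mol taken off, the electronic barrier met the barrier in free energy within 1.7 kcal/mol in at least four of five counted steps; the same serves for a further step of the class. Applied here the rule yields 35.3 kcal/mol, the calculation 36.3 kcal/mol; that leaves 1.0 kcal/mol, which is inside the margin.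

How often such an estimate holds was counted on some computed cases of the class; for further cases it may hold less often.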